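Both starting materials carry the same working end, and the structures show it at once: `[CH2:5]=[C:8](OC)[O:7][CH2:4][C:3]#[C:6]c1cccc(F)c1` with a 3-fluorophenyl group and `[CH2:5]=[C:8](OC)[O:7][CH2:4][C:3]#[C:6]CC#N` with a cyanomethyl group. In each, a methylene end C5 is double-bonded to C8, and C8 bears a methoxy group and O7. From O7 a methylene carbon, C4, leads to the alkyne carbons C3 and C6. The varied group stands on C6, and C6 is an atom that gains a bond. The 3-fluorophenyl case, drawn with labels, is `CO[C:8](=[CH2:5])[O:7][CH2:4][C:3]#[C:6]c1cccc(F)c1>>CO[C:8]([CH2:5][C:6](c1cccc(F)c1)=[C:3]=[CH2:4])=[O:7]`, and the cyanomethyl case is `CO[C:8](=[CH2:5])[O:7][CH2:4][C:3]#[C:6]CC#N>>CO[C:8]([CH2:5][C:6](CC#N)=[C:3]=[CH2:4])=[O:7]`. Go round the atoms: C5-C6 forms, O7-C4 breaks, and C5, C8, O7, C4, C3 and C6 make a ring of six atoms at the transition state. C8-O7 gains double-bond character and C5-C8 drops to a single bond, so C8 ends up as an ester carbon, and the alkyne ends up as an allene with C3 in the middle.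

From these structures the forecaster reasoned that the 3-fluorophenyl ring would be conjugated with the alkyne at the start and with the allene end at the finish. The forecaster argued that the ring would spread the developing pi system at C6 and ease the partly formed bond. The forecaster reasoned that the cyanomethyl group would offer C6 only a mild inductive pull through one saturated carbon. The forecaster expected the 3-fluorophenyl member to have the lower barrier. The forecaster judged that the benefit would be only partly developed at the transition state, and it guessed a definite size for the gap.

Unless something else is named, an energy here is an electronic energy at ωB97M-V/def2-TZVP on geometries from B3LYP-D3(BJ)/def2-SVP in the gas phase and a barrier is counted from the reactant at its lowest located minimum. The blind forecast that the 3-fluorophenyl member would have the lower barrier does not hold: the barrier in electronic energy above the reactant at its lowest located minimum at ωB97M-V/def2-TZVP//B3LYP-D3(BJ)/def2-SVP in the gas phase for the 3-fluorophenyl member, 27.0 kcal/mol, is higher than that for the cyanomethyl member, 24.2 kcal/mol. On the size of the gap, the blind forecast of 2.0 kcal/mol for the gap by which the 3-fluorophenyl member would lie below the other, both barriers taken in electronic energy above the reactant at its lowest located minimum at ωB97M-V/def2-TZVP//B3LYP-D3(BJ)/def2-SVP in the gas phase, came out 4.8 kcal/mol too large. In the calculation, the barrier in electronic energy above the reactant at its lowest located minimum at ωB97M-V/def2-TZVP//B3LYP-D3(BJ)/def2-SVP in the gas phase of the 3-fluorophenyl member lies 2.8 kcal/mol above that of the cyanomethyl member. The same geometries also carry energies of their own: the barrier in electronic energy above the reactant at its lowest located minimum at B3LYP-D3(BJ)/def2-SVP in the gas phase for the cyanomethyl member, 19.5 kcal/mol, is lower than that for the 3-fluorophenyl member, 22.5 kcal/mol.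

Now to the bonds at the saddle point, where by bond order is meant the Wiberg bond order in the IAO basis, at B3LYP-D3(BJ)/def2-SVP. The transition state is early in both members. The group stands on C6. The bond to ask about then is C5-C6, the new one at that atom. The two members are about the same in the mean share of their change in bond order that the two forming and breaking bonds have made and the share of its change in bond order that C5-C6 has made, all at the transition state. The other bond is O7-C4, the one that breaks. The share of its change in bond order that O7-C4 has made at the transition state of the 3-fluorophenyl member, 41%, is larger than that at the transition state of the cyanomethyl member, 30%. How evenly do the two bonds change? The synchronicity at the transition state of the 3-fluorophenyl member, 0.82, is smaller than that at the transition state of the cyanomethyl member, 0.99. At the transition state of the cyanomethyl member, C5-C6 and O7-C4 are about equally far along.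

The step ends in the allenes `C=C=C(CC(=O)OC)c1cccc(F)c1` and `C=C=C(CC#N)CC(=O)OC`. For this end of the path, the reaction energy in electronic energy between the reactant and the product, each at its lowest located minimum at ωB97M-V/def2-TZVP//B3LYP-D3(BJ)/def2-SVP in the gas phase for the cyanomethyl member, -44.1 kcal/mol, is lower than that for the 3-fluorophenyl member, -38.2 kcal/mol.

Which change at the transition state goes with the barrier in this pair?

In this pair the lower barrier in electronic energy above the reactant at its lowest located minimum at ωB97M-V/def2-TZVP//B3LYP-D3(BJ)/def2-SVP in the gas phase goes with the smaller share of its change in bond order that O7-C4 has made at the transition state.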